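Two bonds have to be made and broken in `C[N:3]([C:7](c1ccco1)=[O:9])[Si:1](C)(C)C>>C/[N:3]=[C:7](\c1ccco1)[O:9][Si:1](C)(C)C`: Si1-O9 forms and Si1-N3 breaks. As drawn, from left to right, this step is a 1,3-shift of a silyl group from nitrogen to oxygen. The reactant is a tertiary amide whose nitrogen carries a silyl group. N3 has three neighbours: the carbon of a methyl group, Si1 and the carbonyl carbon C7. Si1 is bonded to N3 and to three methyl groups, and these three methyl groups stay on silicon through the step. C7 also has three neighbours: N3, O9 through a double bond, and a furan ring, attached at the ring carbon next to the ring oxygen. The furan ring has five atoms, four carbons and one oxygen, and none of its bonds is among those that change. O9 is bonded to C7 alone in the reactant. The atoms N3, C7 and O9 thus make a chain with C7 in the middle, and the silyl group moves from one end of that chain to the other. Neither structure carries a formal charge. Within the chain, N3-C7 rises to a double bond and C7-O9 drops to a single bond in the same step. The product, a silyl imidate, is new in its Si1-O9 bond and its N3-C7 double bond: N3 now bears the methyl group and C7 alone, and O9 links C7 to Si1. As drawn, the methyl group on N3 and the furan ring stand on the same side of the N3-C7 double bond. Barriers from the reactant at its lowest located minimum, in electronic energy, in the gas phase, on geometries optimised at B3LYP-D3(BJ)/def2-SVP. This step's barrier is 15.4 kcal/mol at B3LYP/def2-SVP and 16.4 kcal/mol at B3LYP-D3(BJ)/def2-SVP: it moves by +1.0 kcal/mol. For that change the class's median is +1.0 kcal/mol over 92 steps computed alike; eight of ten lie between +0.5 kcal/mol and +1.4 kcal/mol; this step lies inside that span. What to allow for on a next step of this class computed alike: 0.5 kcal/mol around the barrier at B3LYP/def2-SVP with the class's median added, as in eight of ten or more of these steps. On this step itself 15.4 kcal/mol with the median added gives 16.4 kcal/mol, 0.0 kcal/mol from the 16.4 kcal/mol at B3LYP-D3(BJ)/def2-SVP: within that allowance; with nothing added the two barriers lie 1.0 kcal/mol apart; this step is one of the 92 steps counted.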